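In the nitrile oxide `C=C[C:8]#[N+:3][O-:5]` a vinyl group sits on C8, the carbon at one end of the chain C8, N3, O5; N3 bears a formal positive charge and O5 a formal negative charge. The partner `O=C1CCC[CH:2]=[C:4]1Cl` is a six-membered ring ketone whose ring double bond joins C4 and C2. C4 bears a chlorine atom and is bonded directly to the carbonyl carbon of the ring. C2 bears one hydrogen atom and is bonded to a methylene group, the start of a chain of three methylene groups that leads round the ring to the carbonyl carbon.

The two molecules join end to end: C8-C4 forms between the nitrile oxide carbon and the chlorine-bearing ring carbon, and O5-C2 forms between the oxygen and the ring carbon that bears the hydrogen. In the same step C8-N3, a triple bond as drawn, drops to a double bond, and C4-C2 drops to a single bond. Two bonds form and none breaks, and the formal charges on N3 and O5 are absent from the product `C=C[C:8]1=[N:3][O:5][C@H:2]2CCCC(=O)[C@@:4]12Cl`. Its new five-membered ring runs through C8, N3, O5, C2 and C4, and it shares the carbons C2 and C4 with the six-membered ring, which stays whole. The vinyl group stays on C8, now a ring carbon. The chlorine atom stays on C4, which is now a quaternary carbon bonded to C8, C2, the carbonyl carbon and chlorine. The carbonyl group stands next to C4, as in the ketone. C2 keeps its hydrogen atom and its methylene neighbour and now carries O5. Both C2 and C4 are drawn with a defined configuration.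

51 reactions that we have computed ourselves make up a card of this reaction's class: each, as drawn, a 1,3-dipolar cycloaddition of a nitrile oxide to an alkene, each with a path that joins its two ends; all of them pair a nitrile oxide with a cyclic enone, and vary in the group on the nitrile oxide's carbon and in the group on the double-bond carbon beside the carbonyl carbon of the cyclohexenone. Energies are electronic energies at ωB97M-V/def2-TZVP//B3LYP-D3(BJ)/def2-SVP in the gas phase; a barrier counts from the separated molecules. The card's barriers have a median of 12.2 kcal/mol; eight of ten lie between 8.6 kcal/mol and 14.5 kcal/mol. The card's test on itself: each member is left out in turn and given the median of the others; the mean absolute error is 2.0 kcal/mol, and 57% of the estimates lie within two kcal/mol. For this reaction the estimate, the median of the other members, is 12.2 kcal/mol. The barrier from the calculation itself is 10.7 kcal/mol. This barrier lies inside the span in which eight of ten of the card's barriers lie. At 1.5 kcal/mol too high, the estimate's miss is about as large as the card's mean error of 2.0 kcal/mol. At the saddle point, C8-C4: between 2.12 Å and 2.28 Å in eight of ten of the card's reactions, 2.21 Å by the card's estimate, 2.21 Å in the calculation; O5-C2: between 2.20 Å and 2.56 Å in eight of ten of the card's reactions, 2.33 Å by the card's estimate, 2.15 Å in the calculation. By how far its bonds have changed, this is an early transition state.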